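Bonds to make and break in `C/[CH:8]=[CH:1]/[CH2:3][B-:6](F)(F)[N+:9](C1OCCO1)=[CH2:7]>>C[C@H:8]([CH2:7][N:9](C1OCCO1)[B:6](F)F)[CH:1]=[CH2:3]`: C8-C7 forms and C3-B6 breaks. As drawn, from left to right, this step is a transfer of the allyl group from boron to the imine carbon within the adduct of an allylborane with an imine, over a ring of six, giving an aminoborane.

Reactant, for my notes. B6 is a four-coordinate boron with a formal minus charge, and it holds two fluorines, the methylene carbon C3 and N9. N9 has the formal plus charge and a double bond to the methylene carbon C7. Its third substituent is a five-membered dioxolane ring, attached through the ring carbon between the two oxygens. C3 is bonded to C1, and C1 has a trans double bond to C8, which carries a methyl group and one hydrogen.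

The bonds at the carbon chain: C8-C1 drops to a single bond and C1-C3 rises to a double bond. On the imine side, N9-C7 drops to a single bond. In the calculation, the ring of six reacting atoms, C8, C1, C3, B6, N9 and C7, is a boat at the saddle point.

New in the product `[CH2:3]=[CH:1][C@H:8](C)[CH2:7][N:9]([B:6](F)F)C1OCCO1`: C8 is now a stereocentre bearing methyl, hydrogen, C7 and a terminal vinyl group made of C1 and C3. B6 has three neighbours, its two fluorines and N9, and the formal charges on B6 and N9 are gone.

One level throughout, B3LYP-D3(BJ)/def2-SVP, geometries and harmonic frequencies included; 298.15 K, an ideal gas at 1 atm; in this class one molecule passes through the saddle point; each barrier is taken from the reactant at its lowest located minimum. To the electronic barrier are added the changes in zero-point energy and thermal enthalpy and the entropy term, which is minus the temperature times the change in entropy. On this step a correction of +1.8 kcal/mol links the electronic barrier, 10.1 kcal/mol, to the barrier in free energy, 11.9 kcal/mol. 192 steps counted for the class: a median correction of +1.6 kcal/mol, four in five between +1.0 kcal/mol and +2.4 kcal/mol; this step's correction lies inside that range. A margin of 0.8 kcal/mol around the electronic barrier plus 1.6 kcal/mol took in at least four in five of these steps: keep it for a further step. For this step the sum is 11.7 kcal/mol, the computed barrier 11.9 kcal/mol: a gap of 0.2 kcal/mol, inside the margin.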